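I take the drawing as it stands: `C[C:6](=[S:7])[O:8][c:9]1cccc(-c2ccoc2)c1>>C[C:6]([S:7][c:9]1cccc(-c2ccoc2)c1)=[O:8]`. C6 carries a methyl group, a double bond to S7 and a single bond to O8. O8 also holds C9, a carbon of a benzene ring. That ring carries a furan ring at the position meta to C9. On the right of the arrow, S7 sits between C6 and C9, and O8 is the double-bonded partner of C6.

As drawn, from left to right, this step is a 1,3 shift of an aryl group from oxygen to sulfur in O-aryl thiono compounds.

Now I list the changes. C9-S7 forms. C9-O8 breaks. O8-C6 rises to a double bond, and C6-S7 drops to a single bond. I fix my terms next: bond orders are Wiberg bond orders in the IAO basis and charges are IAO charges, at B3LYP-D3(BJ)/def2-SVP.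

My questions are plain. How long are the two bonds at C9 at the saddle point? How far has each come? What happens to the charges on O8 and S7? How high is the climb, and where does the step end?

I begin with the geometry. The optimised structure has 2.30 Å for C9-S7 and 1.88 Å for C9-O8 at the transition state. For scale, I set beside them C9-O8 measuring 1.39 Å at the reactant end of the path and C9-S7 measuring 1.78 Å at the product end of the path.

Next I turn to bonding at that same point. The calculation has a bond order of 0.53 for C9-S7 at the transition state and a bond order of 0.43 for C9-O8. How far is that along the way? C9-S7 has covered 52% of the way to its product bond order, and C9-O8 has covered 55% of the way to its product bond order. I compare the two directly. At the transition state, C9-O8 and C9-S7 are about equally far along. And the pair on C6? Here I find a bond order of 1.49 for O8-C6 at the transition state and a bond order of 1.37 for C6-S7.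

Where does that place the saddle point? The transition state is central. I also check the shape of the route. The path has a single stage.

Charges come next, each atom beside itself. I note O8 with a charge of -0.28 e at the reactant end of the path, then O8 with a charge of -0.35 e at the transition state. For the sulfur I note S7 with a charge of -0.14 e at the reactant end of the path, then S7 with a charge of -0.05 e at the transition state.

What motion carries the molecule across? The saddle point has a single imaginary frequency of 570i cm-1. Of the stretching of the two forming and breaking bonds in the imaginary mode, C9-O8 makes up 73%.

That settles the structure, and I move to energies. Unless the sentence names something else, read every energy as free energy (harmonic, 1 M) at ωB97M-V/def2-TZVP on geometries from B3LYP-D3(BJ)/def2-SVP in the gas phase and every barrier as measured from the reactant at its lowest located minimum. How high is the climb? The calculation gives a barrier of 42.5 kcal/mol above the reactant at its lowest located minimum, in free energy (harmonic, 1 M) at ωB97M-V/def2-TZVP//B3LYP-D3(BJ)/def2-SVP in the gas phase. Where does the step end? It ends with a -12.4 kcal/mol reaction energy between the reactant and the product, each at its lowest located minimum, in free energy (harmonic, 1 M) at ωB97M-V/def2-TZVP//B3LYP-D3(BJ)/def2-SVP in the gas phase.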